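`c1ccc([C:4]([CH:6]=[CH2:3])=[N+:7]=[N-:5])cc1`

C4 carries a phenyl ring and a vinyl group, C6 and C3, right beside the diazo nitrogens N7 and N5 in `c1ccc([C:4]([CH:6]=[CH2:3])=[N+:7]=[N-:5])cc1>>c1ccc([C:4]2=[CH:6][CH2:3][N:5]=[N:7]2)cc1`. The step drawn here, read from left to right, is a 1,5-electrocyclisation of a vinyldiazo compound to a 3H-pyrazole. The left-hand molecule is an open chain with a reacting atom at each tip: C3 is a methylene end with two hydrogens, C6 carries one hydrogen, N7 is bonded to C4 and bears the formal plus charge, and the terminal N5 bears the formal minus charge and has no other substituent. The right-hand molecule is a neutral five-membered ring with two nitrogens side by side and the phenyl ring as its only substituent. C3-N5 is the new bond: it ties the methylene end to the terminal nitrogen, and that closes the ring. C3-C6 drops to a single bond, which leaves C3 a saturated ring carbon with its two hydrogens. C6-C4 rises to a double bond, and that double bond carries the phenyl ring at C4 and the one hydrogen at C6. The double bond from the diazo carbon to its inner nitrogen is gone, and a single bond joins those two atoms on the right. Both levels are run on one set of geometries, from B3LYP-D3(BJ)/def2-SVP; the comparison is of electronic energies in the gas phase; by reaction energy is meant the difference between the reactant and the product, each at its lowest located minimum. For this step the calculation gives a reaction energy of -11.8 kcal/mol at M06-2X/def2-TZVP and of -15.4 kcal/mol at ωB97M-V/def2-TZVP: the reaction energy shifts by -3.6 kcal/mol. Over 97 counted steps of this class, shifts run from -4.5 kcal/mol to -3.5 kcal/mol in eight cases of ten, with a median of -3.8 kcal/mol; this step, one of those counted, lies inside that span. For a further step in this class, the class's rule gives that step's reaction energy at ωB97M-V/def2-TZVP as the one at M06-2X/def2-TZVP less 3.8 kcal/mol, give or take 0.7 kcal/mol, as far as that span reaches from the median; the margin is on the shift between the two levels alone, not on how accurate either level is. This step by the rule: -11.8 kcal/mol less 3.8 kcal/mol comes to -15.6 kcal/mol, against -15.4 kcal/mol at ωB97M-V/def2-TZVP, a gap of 0.2 kcal/mol, inside the margin.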